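`[CH:3]#[N+:8][S-:5].C[C:7](C)=[CH:4]c1ncco1>>C[C:7]1(C)[S:5][N:8]=[CH:3][C@@H:4]1c1ncco1`

`[CH:3]#[N+:8][S-:5].C[C:7](C)=[CH:4]c1ccncc1>>C[C:7]1(C)[S:5][N:8]=[CH:3][C@@H:4]1c1ccncc1`

Each of the two reactions drawn here, read from left to right, is a 1,3-dipolar cycloaddition of a nitrile sulfide to an alkene.

The two structures differ in one group, the one on C4 of the alkene: an oxazol-2-yl ring in the oxazol-2-yl member, a 4-pyridyl ring in the 4-pyridyl member. The oxazol-2-yl group is a five-membered ring holding one oxygen and one nitrogen, joined through the carbon that lies between them. The 4-pyridyl group is a six-membered ring holding one nitrogen, joined through the carbon opposite that nitrogen. The partner is the same nitrile sulfide in both members: C3 carries one hydrogen and is triply bonded to N8, which has a formal positive charge, and S5 on N8 has a formal negative charge. In the alkene, C7 carries two methyl groups and is doubly bonded to C4, which carries one hydrogen and the varied group. In both members C3-C4 forms and S5-C7 forms; C4-C7 drops to a single bond, and C3-N8 is drawn as a double bond in the product. No bond is drawn as breaking. The varied group therefore sits directly on an atom that takes a new bond. Each product is a five-membered ring of one sulfur, one nitrogen and three carbons. Its ring runs S5, N8, C3, C4, C7, with two methyl groups on C7 and the varied group on the stereocentre C4.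

Either member's barrier starts from the separated molecules; both kinds of energy rest on the geometries computed at B3LYP-D3(BJ)/def2-SVP, and the harmonic frequencies are computed there too; at 1.0 kcal/mol or less a gap counts as too close to call; all barriers here come from one level, B3LYP-D3(BJ)/def2-SVP, in the gas phase; the zero-point-corrected energy is the electronic energy plus the zero-point energy of the harmonic vibrations.

In electronic energy one finds a barrier of 7.1 kcal/mol for the oxazol-2-yl member and of 5.2 kcal/mol for the 4-pyridyl member; between the two lies a gap of 1.9 kcal/mol, the 4-pyridyl member being the lower.

For the oxazol-2-yl member the barrier in the zero-point-corrected energy is 8.2 kcal/mol, for the 4-pyridyl member it is 6.2 kcal/mol; between the two lies a gap of 2.0 kcal/mol, the 4-pyridyl member being the lower.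

The change from electronic energy to the zero-point-corrected energy moves the oxazol-2-yl member's barrier by +1.1 kcal/mol and the 4-pyridyl member's by +1.0 kcal/mol; with its sign, as the 4-pyridyl member's barrier less the oxazol-2-yl member's, the gap reads -1.9 kcal/mol and then -2.0 kcal/mol: a move of 0.1 kcal/mol.

Taking the counted pairs of the class together, 522 pairs of 364 reactions, the median size of a barrier's move is 1.1 kcal/mol, that of a gap's move 0.1 kcal/mol; 0.3 kcal/mol or less holds for eight of ten gaps; of the 284 pairs whose gap is called in electronic energy, the order is kept in the zero-point-corrected energy by 270, turned round by none and too close to call for 14; the count holds this pair too.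

Where a further pair of the class comes in, the gap in electronic energy carries over to the zero-point-corrected energy as it is, within 0.3 kcal/mol in eight cases of ten; the barriers themselves move at least twice as far: 1.1 kcal/mol in the median against 0.1 kcal/mol; the 0.3 kcal/mol comes from the spread of the gaps' moves and holds nothing of the error of the harmonic treatment.

The gap of this pair moves by 0.1 kcal/mol, which lies within the 0.3 kcal/mol of eight in ten; the pair's order holds: the 4-pyridyl member has the lower barrier in electronic energy and in the zero-point-corrected energy.

How often such an estimate holds was counted on some computed cases of the class; for further cases it may hold less often.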